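We start by writing the reaction on the board: `C[C:6](C)=[C:7](C)C[C:8](=O)[OH:2]>>C[C:6](C)([OH:2])[C:7]1(C)C[C:8]1=O`. On seeing these structures, the forecaster thought of one molecule reorganizing itself in a single concerted motion.

Let us read the drawing slowly. On the left we have an acid whose alkene sits one methylene away from the carboxyl carbon C8. C7 carries one methyl group and C6 carries two. Two bonds form, C8-C7 and C6-O2, while C8-O2 breaks and C7-C6 drops to a single bond. The hydroxyl oxygen O2 ends on C6. C7, C8 and the methylene between them make a three-membered ring that keeps the carbonyl at C8.

The forecaster reasoned that the bond from C8 to O2 would be a strong one to break. It reasoned that losing O2 with no proton transfer to help would leave a cationic carbon at C8 for C7 to quench in the same motion. It thought the three-membered ring would be among the least stable of small carbonyl rings. It inferred that the product should lie above the reactant. It concluded that such a step should have a late transition state resembling the product. It thought the methyl groups on C6 and C7 would help somewhat. It judged that the tiny ring and the four-center swing of O2 would give poor orbital overlap. The forecaster concluded that the barrier would be that of a high-energy thermal rearrangement. It expected C8-C7 to be substantially formed at the saddle point, and it expected C8-O2 to be well stretched.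

Now we take up the calculation, one question at a time. How high is the top of the climb? We need our bookkeeping on the board: energies are given in electronic energy at ωB97M-V/def2-TZVP//B3LYP-D3(BJ)/def2-SVP in the gas phase, unless something else is named, and a barrier is counted from the minimum at the reactant end of the path. The calculation gives a barrier in electronic energy above the minimum at the reactant end of the path at ωB97M-V/def2-TZVP//B3LYP-D3(BJ)/def2-SVP in the gas phase that comes to 81.1 kcal/mol. The blind forecast of 62.0 kcal/mol for the barrier in electronic energy above the minimum at the reactant end of the path at ωB97M-V/def2-TZVP//B3LYP-D3(BJ)/def2-SVP in the gas phase was 19.1 kcal/mol too low. Across the whole step we write down a reaction energy in electronic energy between the minima at the two ends of the path at ωB97M-V/def2-TZVP//B3LYP-D3(BJ)/def2-SVP in the gas phase that comes to 37.6 kcal/mol.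

What does the route between the two ends look like? The path has a single stage. So we go to the top of the climb and read the distances there.

We begin with the ring bond, where our board has a C8-C7 distance of 1.47 Å at the product end of the path and a C8-C7 distance of 1.66 Å at the transition state. The forecast of 2.05 Å for C8-C7 was 0.39 Å too long. Next we take the carbon-oxygen bond at the carboxyl carbon, which has a C8-O2 distance of 1.35 Å at the reactant end of the path and a C8-O2 distance of 1.67 Å at the transition state. The forecast of 1.88 Å for C8-O2 was 0.21 Å too long. Now both contacts of the migrating oxygen are on the board, and C8-O2 at the transition state, 1.67 Å, is shorter than C6-O2, 1.88 Å. For comparison we note a C6-O2 distance of 1.43 Å at the product end of the path.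

We need one more convention on the board: the bond orders are of Wiberg's kind, in the IAO basis and the charges are IAO charges, at B3LYP-D3(BJ)/def2-SVP. How far has each bond come? We write a C8-C7 bond order of 0.62 at the transition state, a C6-O2 bond order of 0.44 and a C8-O2 bond order of 0.57. The alkene carbons stand at a C7-C6 bond order of 1.14. In terms of progress, C8-C7 has covered 65% of the way to its product bond order. C6-O2 has covered 47% of the way to its product bond order, and C8-O2 has covered 48% of the way to its product bond order. Around the oxygen, C8-O2 and C6-O2 are about equally far along at the transition state, and along the path C6-O2 and C8-O2 change together.

Next we compare the charges on the alkene carbons, atom by atom. We write 0.01 e on C6 at the reactant end of the path beside 0.25 e on C6 at the transition state. On its neighbour we write 0.00 e on C7 at the reactant end of the path beside -0.11 e on C7 at the transition state.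

That leaves the look of the whole structure at the top. The three forming and breaking bonds have made 53% of their change in bond order on average. The blind forecast that the transition state would be late does not hold: the saddle point is central.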